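The bonds to be made and broken are named by the atom labels of the reaction `Clc1cccc([N:8]=[N+:2]=[N-:6])c1.NC(=O)[CH:1]=[CH2:7]>>NC(=O)[C@H:1]1[N:8](c2cccc(Cl)c2)[N:2]=[N:6][CH2:7]1`. The step drawn here, read from left to right, is a 1,3-dipolar cycloaddition of an azide to an alkene. N8-C1 and N6-C7 are the two bonds that form, and no bond breaks. C1-C7 drops to a single bond, and N8-N2 also drops to a single bond. N6-N2 is drawn as a double bond on each side of the arrow. The azide `[N-:6]=[N+:2]=[N:8]c1cccc(Cl)c1` is a chain of three nitrogen atoms joined, as drawn, by two double bonds. N8 stands at one end of this chain and is bonded to a benzene ring. N2 stands in the middle and carries the formal positive charge, while N6 stands at the other end and carries the formal negative charge. The benzene ring bears a chlorine atom in the meta position to N8, and none of the bonds that change lies in that ring. The alkene `[CH2:7]=[CH:1]C(N)=O` is acrylamide, in which C1 and C7 are joined by a double bond. C1 bears one hydrogen and the carbonyl carbon of a primary amide group, and C7 is a methylene end with two hydrogens. The pairing of atoms as drawn is therefore fixed: N8, the nitrogen with the aromatic ring, bonds to C1, the carbon with the amide group, and N6, the unsubstituted end of the azide, bonds to C7. The product `NC(=O)[C@@H:1]1[CH2:7][N:6]=[N:2][N:8]1c1cccc(Cl)c1` has a new ring of five atoms, closed by N8-C1 and N6-C7, and the formal charges of the azide are gone from it. C1 is now a stereocentre, drawn as a single enantiomer. Counted from the separated molecules; in this class two molecules meet at the saddle point; all at B3LYP-D3(BJ)/def2-SVP, geometries and harmonic frequencies too, as ideal gases at 298.15 K and 1 atm each. A Gibbs free energy of activation adds to the electronic barrier the changes in zero-point energy, thermal enthalpy and, times minus the temperature, entropy. The barrier goes from 11.0 kcal/mol in electronic energy to 25.0 kcal/mol in free energy: by +14.0 kcal/mol. Two molecules become one unit at the saddle point, so free motion turns into vibration: the entropy term alone comes to +13.3 kcal/mol. Four in five of 470 counted reactions of the class show a correction from +12.9 kcal/mol to +15.1 kcal/mol, median +13.9 kcal/mol; here it lies inside that range. For a further reaction of the class: its electronic barrier plus 13.9 kcal/mol, margin 1.2 kcal/mol: enough in at least four of five counted reactions. This reaction's own sum, 24.9 kcal/mol, misses the computed 25.0 kcal/mol by 0.1 kcal/mol: inside the margin.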